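The reaction as drawn is `C1CN=C([C@@H]2N(CC=C)CCN(C[CH:1]=[CH2:5])C2)N1.c1cc(ccc1[C:3]#[N+:2][O-:9])F>>c1(ccc(cc1)[C:3]1[CH2:5][C@H:1]([O:9][N:2]=1)CN1CCN(CC=C)[C@@H](C2=NCCN2)C1)F`. On the substrate, the alkene that reacts is a terminal one: C5 is a methylene end, and C1 carries one hydrogen and a methylene group that links it to a ring nitrogen. On the fluorophenyl nitrile oxide, C3 bears the fluorophenyl ring, N2 is bonded to C3 and O9 and has a formal positive charge, and O9 has a formal negative charge. The substrate holds a second terminal alkene on the other ring nitrogen, and the ring carbon next to that nitrogen bears a five-membered ring with two nitrogens. Both groups are drawn unchanged in the product.

The reaction is a cycloaddition of a nitrile oxide to a terminal alkene. C5-C3 and C1-O9 form. No bond is drawn as breaking. C5-C1 falls to a single bond, and C3-N2 is drawn as a triple bond in the reactant and as a double bond in the product. The product holds one new five-membered ring, and C1 is a drawn stereocentre there.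

This leaves several questions open. How long are C5-C3 and C1-O9 at the saddle point, and how far has each of them come? What has happened to the bonds of the reactants there? Which partner gives up charge? How high does the barrier lie, and what reaction energy closes the step? A neural network potential named OrbMol v2 supplied both energies and geometries. The potential mimics ωB97M-V with def2-TZVPD. A small network trained on similar steps at the potential's target DFT level corrected both geometries and energies.

The saddle point shows 2.21 Å for C5-C3 and 2.28 Å for C1-O9 at the saddle. The product has C5-C3 measuring 1.50 Å in the path's last minimum and C1-O9 measuring 1.45 Å at the product end of the path. Wiberg bond orders and charges were computed with GFN2-xTB. For the bonds that form, the calculation finds C5-C3 with a bond order of 0.25 at the saddle point and C1-O9 with a bond order of 0.17. Among the bonds present in the reactants, the optimised structure has C5-C1 with a bond order of 1.71, C3-N2 with a bond order of 2.06 and N2-O9 with a bond order of 1.39.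

Which way does charge go between the partners? The substrate has given up electron density at the saddle point, and the fluorophenyl nitrile oxide has taken up electron density at the saddle point.

What remains is the energy. Values are gas-phase electronic energy, measured from the complex of the two partners. The computation finds a 19.8 kcal/mol barrier. The product side comes out with a -42.8 kcal/mol reaction energy from one end of the path to the other. The barrier counts from one arrangement and conformer of the partners, and a lower one may exist.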